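`CNC(=O)[C@H:3]([CH:6]=[CH2:2])[O:8][C:7](OC)=[CH2:9]>>CNC(=O)/[CH:3]=[CH:6]/[CH2:2][CH2:9][C:7](OC)=[O:8]`

`CO[C:7]([O:8][C@@H:3](C1CC1)[CH:6]=[CH2:2])=[CH2:9]>>CO[C:7](=[O:8])[CH2:9][CH2:2]/[CH:6]=[CH:3]/C1CC1`

One class holds both reactions shown: taken from left to right as drawn, either one is a Claisen-type [3,3]-sigmatropic rearrangement of an allyl vinyl or allyl aryl ether, sulfide or amine.

The methylcarbamoyl member bears a methylcarbamoyl group on C3 and the cyclopropyl member a cyclopropyl group on the same atom; this is the single change between the two reactions. The methylcarbamoyl group is attached through its carbonyl carbon, and the cyclopropyl group through a carbon of its three-membered ring. The left-hand side of each reaction is an ether: O8 joins C3 to C7. C3 also carries a vinyl group made up of C6 and C2, and C7 carries a methoxy group and the methylene end C9. The right-hand side of each is an open-chain methyl ester, with C7 as its carbonyl carbon and a chain of C9 and C2 leading to C6. The new bond C9-C2 forms, and O8-C3 breaks. C7-O8 rises to a double bond, and so does C3-C6, drawn trans; C9-C7 drops to a single bond, and so does C6-C2. On the left-hand side the changed group stands directly on C3, an end of the bond O8-C3. On the right-hand side it stands directly on C3 as an end of the double bond C3-C6. The new bond C9-C2 lies further off, with C6 between C3 and C2.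

Both reaction energies are defined alike: the difference between the reactant and the product, each at its lowest located minimum, with the left-hand side subtracted; the same structures, those optimised in the gas phase, are used in both media; what is compared throughout is the electronic reaction energy at B3LYP-D3(BJ)/def2-SVP; a difference of 1.0 kcal/mol or less is too close to call; above that, the lower reaction energy is the more negative or less positive one. In the gas phase the reaction energy of the methylcarbamoyl member is -37.4 kcal/mol and that of the cyclopropyl member -36.7 kcal/mol; the two differ by 0.7 kcal/mol: too close to call. Taken in a conductor-like polarizable continuum model of toluene, the reaction energy is -38.8 kcal/mol in the methylcarbamoyl member's case and -37.4 kcal/mol in the cyclopropyl member's; the methylcarbamoyl member's reaction energy is the lower of the two, by 1.4 kcal/mol. On paper, the cyclopropyl member's reaction forwards and the methylcarbamoyl member's backwards add up to an exchange, whose energy is the cyclopropyl member's reaction energy less the methylcarbamoyl member's. The methylcarbamoyl member's reaction energy shifts by -1.4 kcal/mol between the gas phase and the conductor-like model of toluene; the cyclopropyl member's shifts by -0.7 kcal/mol; that takes the difference from +0.7 kcal/mol to +1.4 kcal/mol: a change of 0.7 kcal/mol. Within the class (1,477 counted pairs from 1,515 reactions), this change of medium shifts a reaction energy by 0.6 kcal/mol and the difference within a pair by 0.3 kcal/mol, median sizes; in eight pairs out of ten the difference changes by at most 0.6 kcal/mol; ranking is possible in the gas phase for 1,083 pairs: in the conductor-like model of toluene the ranking comes out the same in 1,015, opposite in none, too close to call in 68; this pair was itself counted. Looking ahead to the next pair of this class, the difference in the gas phase is kept as the estimate in the conductor-like model of toluene, with 0.6 kcal/mol either way covering eight cases out of ten; of the 1,083 ranked pairs the ranking survives in 1,015; for a single reaction energy the median shift is 0.6 kcal/mol, two times the difference's 0.3 kcal/mol or more; the counts compare one setting with the other and give no verdict on the continuum model. For this pair the rule is off by 0.7 kcal/mol, a miss outside the 0.6 kcal/mol that covers eight pairs in ten; and a ranking is possible in the conductor-like model of toluene (the methylcarbamoyl member lower) but not in the gas phase.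

How often such an estimate holds was counted on some computed cases of the class; for further cases it may hold less often.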